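`Fc1c(F)c(F)c([C:5]#[N+:2][S-:4])c(F)c1F.CS[CH:9]=[CH2:8]>>CS[C@@H:9]1[C:5](c2c(F)c(F)c(F)c(F)c2F)=[N:2][S:4][CH2:8]1`

`Fc1ccccc1[C:5]#[N+:2][S-:4].CS[CH:9]=[CH2:8]>>CS[C@@H:9]1[C:5](c2ccccc2F)=[N:2][S:4][CH2:8]1`

One class holds both reactions shown: taken from left to right as drawn, either one is a 1,3-dipolar cycloaddition of a nitrile sulfide to an alkene.

The single change between the two structures is the aryl group on C5: it is a pentafluorophenyl group in the pentafluorophenyl member and a 2-fluorophenyl group in the 2-fluorophenyl member. The pentafluorophenyl member has fluorine on all five free ring carbons of that group; the 2-fluorophenyl member has one fluorine, on a ring carbon next to the one that holds C5, and hydrogen on the other four. In each member the left-hand side is two separate molecules. One is the nitrile sulfide, where C5 is triply bonded to N2, N2 is bonded to S4, and N2 and S4 carry a positive and a negative formal charge. The other is the alkene shared by both members: C9 and C8 joined by a double bond, with a methylthio group on C9 and C8 as the bare methylene end. The right-hand side of each member is one molecule with a five-membered ring. Its ring path runs C5, N2, S4, C8, C9 and back to C5. Two bonds are new there, C5-C9 and S4-C8. None is gone outright: C9-C8 drops to a single bond, C5-N2 is drawn double in place of triple, and the two formal charges are gone. On both sides the changed group is bonded directly to C5, an atom whose bonds change. The fluorine atoms that differ stand further off, on the aryl ring.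

What is compared throughout is the electronic reaction energy at B3LYP-D3(BJ)/def2-SVP; right-hand side less left-hand side, taken between the separate, relaxed molecules of the two sides: that is either member's reaction energy; the four numbers rest on the structures optimised in the gas phase; a difference of 1.0 kcal/mol or less is too close to call; above that, the lower reaction energy is the more negative or less positive one.

Taken in the gas phase, the reaction energy is -45.3 kcal/mol in the pentafluorophenyl member's case and -44.6 kcal/mol in the 2-fluorophenyl member's; the two differ by 0.7 kcal/mol: too close to call.

For the reaction energy in a conductor-like polarizable continuum model of toluene the calculation returns -44.8 kcal/mol for the pentafluorophenyl member and -43.4 kcal/mol for the 2-fluorophenyl member; the pentafluorophenyl member's reaction energy is the lower of the two, by 1.4 kcal/mol.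

Run the 2-fluorophenyl member's reaction forwards and the pentafluorophenyl member's backwards, on paper: the energy of that exchange is the 2-fluorophenyl member's reaction energy less the pentafluorophenyl member's.

The pentafluorophenyl member's reaction energy shifts by +0.5 kcal/mol between the gas phase and the conductor-like model of toluene; the 2-fluorophenyl member's shifts by +1.2 kcal/mol; the difference was +0.7 kcal/mol and becomes +1.4 kcal/mol: a change of 0.7 kcal/mol.

The count for this class covers 1,131 pairs built from 621 reactions: one reaction energy shifts by 1.4 kcal/mol and a pair's difference by 0.4 kcal/mol (median sizes); in eight pairs out of ten the difference changes by 0.8 kcal/mol at most; 879 pairs can be ranked in the gas phase, and in the conductor-like model of toluene the ranking is unchanged in 854, reversed in 1 and lost, as too close, in 24; this pair was itself counted.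

For one more pair from the class, the difference in the gas phase serves as the estimate in the conductor-like model of toluene, to within 0.8 kcal/mol eight times out of ten; in 854 of the 879 ranked pairs the lower member stays the same; single reaction energies are shifted at least twice as much, 1.4 kcal/mol against 0.4 kcal/mol in the median; the accuracy of the continuum model is not what these counts test.

Held against that rule, this pair's difference changes by 0.7 kcal/mol, within the rule's 0.8 kcal/mol; in the gas phase no lower member can be named, while in the conductor-like model of toluene the pentafluorophenyl member lies lower.

How often such an estimate holds was counted on some computed cases of the class; for further cases it may hold less often.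

With the geometries unchanged, a better level, ωB97M-V/def2-TZVP, gives gas-phase reaction energies of -53.7 kcal/mol for the pentafluorophenyl member and -51.3 kcal/mol for the 2-fluorophenyl member. By those values the pentafluorophenyl member has the lower reaction energy.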